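At the reactant end of the path, before any bond has started to change, two separate molecules are present, and the whole change as drawn is `CC(C)/[CH:6]=[S+:9]/[O-:5].O=C(C(F)(F)F)[CH:8]=[CH2:3]>>CC(C)[C@H:6]1[S:9][O:5][C@@H:8](C(=O)C(F)(F)F)[CH2:3]1`.

The step drawn here, read from left to right, is a 1,3-dipolar cycloaddition of a sulfine (a thiocarbonyl oxide) to an alkene.

The sulfine, `CC(C)/[CH:6]=[S+:9]/[O-:5]`, contains a unit of three atoms running from C6 through S9 to O5. C6 is double-bonded to S9, S9 carries a formal positive charge, and O5, singly bonded to S9, carries a formal negative charge. C6 bears one hydrogen and an isopropyl group, attached through that group's central carbon. The alkene, `O=C(C(F)(F)F)[CH:8]=[CH2:3]`, has its double bond between C3 and C8. C3 is a methylene end, with two hydrogens and no other substituent. C8 bears one hydrogen and the carbonyl carbon of a ketone, and that carbonyl carbon carries a trifluoromethyl group. The carbonyl group therefore sits directly on a reacting atom, while the trifluoromethyl carbon stands two bonds away from C8.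

The two ends of the sulfine unit meet the two carbons of the alkene. Two bonds form: C6-C3 and O5-C8. C6-S9 drops to a single bond, and C3-C8 drops to a single bond. S9-O5 is drawn as a single bond on both sides of the arrow. The formal charges on S9 and O5 are gone from the drawn product, in which S9 has two single bonds, one to C6 and one to O5.

The product, `CC(C)[C@H:6]1[S:9][O:5][C@@H:8](C(=O)C(F)(F)F)[CH2:3]1`, is a neutral saturated ring of five atoms, running from C6 through S9, O5, C8 and C3 back to C6. The isopropyl group stays on C6, which has S9 and C3 as ring neighbours. The trifluoromethyl ketone group stays on C8, which has O5 and C3 as ring neighbours. C3, still a methylene carbon, stands between these two substituted carbons. C6 and C8 each keep one hydrogen and are drawn as stereocentres with a defined configuration. The transition state of this step is endo, with the ketone's carbonyl group s-trans to the reacting C3-C8 double bond, and at the saddle point the reacting atoms C6, C3, C8, O5 and S9 form a ring of five atoms.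

Energies are electronic, at B3LYP-D3(BJ)/def2-SVP in the gas phase, counted from the complex of the two partners; how far a bond has come means the share made of its change in Wiberg bond order between the path's two ends. 12.1 kcal/mol up to the saddle point, -31.5 kcal/mol from end to end of the path. At the saddle point C6-C3 measures 2.09 Å (bond order 0.46) and O5-C8 measures 2.29 Å (bond order 0.24). 35%: so far, on the mean, the two forming bonds have come at the saddle point; over 299 steps of the class, computed alike, the median is 37%, and the middle eight tenths run from 33% to 39%: this step lies inside that span. These steps split at their median reaction energy, -30.6 kcal/mol: the more downhill half has its saddle points at a median of 36%, the other half at 38%: in this class the bonds have come less far at the saddle points of the more downhill steps; this step is of the more downhill half. Beside two other classes computed alike, from the most downhill on, each with its median reaction energy and the median of how far the bonds have come at its saddle points: a diimide reduction of an alkyne, 67 steps: -89.5 kcal/mol, 15%; this step's class, 299 steps: -30.6 kcal/mol, 37%; a 1,3-shift of a silyl group from nitrogen to oxygen, 46 steps: +9.2 kcal/mol, 51%. On a next step of this step's class allow for 4 points to either side of the class's median: eight of ten or more of its steps lie within that; less far the more downhill that next step is. The def2-SVP basis is too small for the bonds of oxidised sulfur. On the same geometries the more reliable ωB97M-V/def2-TZVP gives this step a barrier of 21.2 kcal/mol and a reaction energy of -26.0 kcal/mol. At ωB97M-V/def2-TZVP the median reaction energy for this step's class would be about -27 kcal/mol in place of -30.6 kcal/mol.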